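Exam question: trace the step `C[CH-:3]/[NH+:6]=[CH:1]\[C@H:5](C)[NH:8]N>>C[CH:3]([NH:8]N)[NH:6]/[CH:1]=[CH:5]/C` from one end of its path to the other, state which bonds change, and say where the transition state lies and how high the barrier is.

Take the reactant `C[CH-:3]/[NH+:6]=[CH:1]\[C@H:5](C)[NH:8]N`. C3 carries a methyl group, one hydrogen and the formal negative charge, and it is bonded to N6. N6 carries one hydrogen and the formal positive charge, and a double bond joins it to C1. C1 carries one hydrogen and is bonded to C5. C5 is a stereocentre with a methyl group, one hydrogen and N8 on it. N8 carries one hydrogen and a terminal amino group. The atoms C3, N6, C1, C5 and N8 thus make a chain of five, with C3 and N8 at its two ends.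

In the product `C/[CH:5]=[CH:1]/[NH:6][CH:3](C)[NH:8]N`, N8 stands on C3, which also keeps its methyl group, its hydrogen and N6. C5 keeps its methyl group and its hydrogen, and C1 keeps its hydrogen. No formal charge is drawn there. So one bond forms and one breaks: C3-N8 is a new bond, and N8-C5 breaks. C1-C5 rises to a double bond, and N6-C1 drops to a single bond. The hydrazinyl unit has moved from C5 to C3.

The structures leave two things open: the place of the transition state and the height of the barrier. In what comes, unless something else is named, an energy here is an electronic energy at B3LYP-D3(BJ)/def2-SVP in the gas phase, and a barrier is counted from the minimum at the reactant end of the path. Also, bond orders are Wiberg bond orders in the IAO basis.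

Where on the path does the transition state lie? The transition state comes at 45% of the stretch of the path in which the bonds change. Judged by how far the bond changes have come, the transition state is central. Along the path the bonds change in one stage. At that point, look at the atoms C3, N8 and C5: at 45% of the stretch of the path in which the bonds change the electronic energy at B3LYP-D3(BJ)/def2-SVP in the gas phase is 39.3 kcal/mol above the minimum at the reactant end of the path, with C3-N8 at 1.85 Å (bond order 0.54), N8-C5 at 1.69 Å (0.68).

How high is the barrier? The calculation gives a barrier in electronic energy above the minimum at the reactant end of the path at B3LYP-D3(BJ)/def2-SVP in the gas phase that comes to 39.3 kcal/mol. Beside it stands a barrier in electronic energy above the minimum at the reactant end of the path at ωB97M-V/def2-TZVP//B3LYP-D3(BJ)/def2-SVP in the gas phase that comes to 34.6 kcal/mol.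

Then look again at the atoms C3, N8 and C5: at 98% of the stretch of the path in which the bonds change the electronic energy at B3LYP-D3(BJ)/def2-SVP in the gas phase is 5.7 kcal/mol above the minimum at the reactant end of the path, with C3-N8 at 1.49 Å (bond order 0.95), N8-C5 at 2.21 Å (0.10). The point at 98% of that stretch is not the path's end: its energy stands 34.4 kcal/mol above the minimum at the product end of the path. The step as a whole has a -28.7 kcal/mol reaction energy in electronic energy between the minima at the two ends of the path at B3LYP-D3(BJ)/def2-SVP in the gas phase.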